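To break in `COc1ccccc1[C:9]1=[C:2](C)[CH2:6][C:4](=[O:1])[CH2:8]1>>COc1ccccc1[C:9]([C:2](C)=[CH2:6])=[CH2:8].[C-:4]#[O+:1]`: C6-C4 and C8-C4, two bonds, and no link between separate atoms has to be made. As drawn, from left to right, this step is a cheletropic loss of carbon monoxide from a cyclic ketone to a diene.

Now the structures, atom by atom, so I can redraw this without looking. The reactant `COc1ccccc1[C:9]1=[C:2](C)[CH2:6][C:4](=[O:1])[CH2:8]1` is a ketone whose ring has five atoms: C9, C2, C6, C4 and C8. C4 is the carbonyl carbon, doubly bonded to O1, and it stands between two methylene carbons, C6 and C8. These two methylene carbons carry hydrogens and nothing else. The ring's double bond is C2-C9, on the far side of the ring from C4.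

The two ends of that double bond carry different groups. C2 bears a methyl group and is bonded to C6. C9 bears a benzene ring and is bonded to C8. That benzene ring has a methoxy group on the ring carbon next to the one attached to C9. So the two bonds to break lie on either side of C4, with different surroundings one atom further out: the methyl-bearing C2 beside C6, the aryl-bearing C9 beside C8.

Take C4 and O1 out and the remaining atoms make up the diene `[CH2:6]=[C:2](C)[C:9](=[CH2:8])c1ccccc1OC`, a chain of four carbons running C8, C9, C2, C6. Its two ends, C6 and C8, are now methylene ends, each with the two hydrogens it had in the ketone. No hydrogen moves in this step. The methyl group stays on C2, and the methoxy-bearing benzene ring stays on C9.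

Bookkeeping for the remaining bonds, read off the drawings. C6-C2 rises to a double bond. C9-C8 rises to a double bond. C2-C9 drops to a single bond. The second fragment is `[C-:4]#[O+:1]`, carbon monoxide, made of C4 and O1 alone. C4-O1 is drawn double in the ketone and triple in this fragment, with a formal negative charge on C4 and a formal positive charge on O1. One molecule goes in and two come out.

How far a bond has come means the share that it has made of its change in Wiberg bond order between the path's two ends; energies are electronic, at B3LYP-D3(BJ)/def2-SVP, in the gas phase, counted from the minimum at the reactant end of the path. This step's barrier is 55.5 kcal/mol and its reaction energy +30.8 kcal/mol. The saddle point has C6-C4 at 2.15 Å (bond order 0.39) and C8-C4 at 2.07 Å (bond order 0.44). There the two breaking bonds have come 57% of their way on the mean; in its class, 389 steps computed alike, the median is 58% and eight of ten lie between 56% and 60%: this step lies at the lower edge of that span, within a point of its end. These steps split at their median reaction energy, +28.9 kcal/mol: the less uphill half has its saddle points at a median of 57%, the other half at 58%: within a point of each other: in this class the two halves do not part; this step is of the more uphill half. Its class beside two others computed alike, in the order of their median reaction energies; each gives that median and the median of how far the bonds have come at the saddle points: 61 steps of the kind a 1,3-dipolar cycloaddition of a nitrile sulfide to a nitrile: -51.8 kcal/mol, 19%; 101 steps of the kind a ring closure of an N-acyl nitrile imine to a 1,3,4-oxadiazole: -31.7 kcal/mol, 16%; this step's own class, 389 steps: +28.9 kcal/mol, 58%. On a next step of this step's class allow for 2 points to either side of the class's median: eight of ten or more of its steps lie within that. B3LYP-D3(BJ)/def2-SVP puts this step's reaction energy too high: on the same geometries ωB97M-V/def2-TZVP gives +26.0 kcal/mol. At ωB97M-V/def2-TZVP the median reaction energy for this step's class would be about +25 kcal/mol in place of +28.9 kcal/mol. At ωB97M-V/def2-TZVP the median reaction energy for the ring closure of an N-acyl nitrile imine to a 1,3,4-oxadiazole would be about -41 kcal/mol in place of -31.7 kcal/mol.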